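Question: how high is the barrier for closing `C/C(=C\N)C(N)=O` to the four-membered ring of `CC1=C(N)O[C@H]1N`, how long is the new bond at the saddle point, and where on the path does that saddle point stand?

The forecaster could see the two drawn structures, the list of bonds that change, and the level and medium that were asked for. It could see no energy, no distance and no bond order from the calculation. The labelled reaction is `C/[C:9]([C:3](N)=[O:5])=[CH:7]\N>>C[C:9]1=[C:3](N)[O:5][C@H:7]1N`. In the reactant, O5 is the oxygen of the amide group on C3, C3 is joined to C9, and C9 is joined by a double bond to C7, which bears an amino group. C9 also bears a methyl group. In the product, C7-O5 forms, so a ring of four atoms closes: O5, C3, C9 and C7.

The forecaster reasoned that the amino group on C7 pushes electron density toward the amide carbonyl. It reasoned that O5 would therefore carry negative charge and that C7 would be open to attack by O5. The forecaster thought that the new carbon-oxygen bond could then form in a polar manner, and it expected this to ease the climb. Against this, the forecaster held that the small unsaturated ring and the lost conjugation of the amide should place the product above the reactant in energy. From that the forecaster inferred that the transition state should look like the product. The forecaster expected the two closing atoms to stand inside contact distance there, yet at a separation longer than the finished bond would have. Weighing the cost of the ring against the polar help, the forecaster guessed its barrier.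

Now the calculation, geometry before energy. As for the course of the closure, the path has a single stage. For what comes next, by bond order is meant the Wiberg bond order in the IAO basis, by charge the IAO charge, at B3LYP-D3(BJ)/def2-SVP. The calculation gives a C7-O5 distance of 1.90 Å at the transition state, with a bond order of 0.46 for C7-O5, and a C7-O5 distance of 1.55 Å at the product end of the path. By this count C7-O5 stands at 58% of its change in bond order at the transition state. Around the ring, the calculation gives a bond order of 1.06 for C9-C7, a bond order of 1.45 for C3-C9 and a bond order of 1.22 for C3-O5. For the charges on the closing pair, the calculation gives C7 with a charge of 0.01 e at the reactant end of the path and O5 with a charge of -0.53 e. At the saddle point it finds C7 with a charge of 0.18 e at the transition state and O5 with a charge of -0.53 e.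

For the energies, energies are given in electronic energy at ωB97M-V/def2-TZVP//B3LYP-D3(BJ)/def2-SVP in the gas phase, unless something else is named, and a barrier is counted from the minimum at the reactant end of the path. The calculation gives a reaction energy of 36.1 kcal/mol in electronic energy between the minima at the two ends of the path at ωB97M-V/def2-TZVP//B3LYP-D3(BJ)/def2-SVP in the gas phase. For the climb, the same saddle point gives a barrier in electronic energy above the minimum at the reactant end of the path in the gas phase of 44.0 kcal/mol at B3LYP-D3(BJ)/def2-SVP, 44.7 kcal/mol at M06-2X/def2-TZVP and 42.3 kcal/mol at ωB97M-V/def2-TZVP.

The verdicts, guess by guess. On the length of the new bond: the blind forecast of 1.95 Å for C7-O5 at the transition state came out 0.05 Å too long, which counts as a hit. On the place of the saddle point along the path: the blind forecast that the transition state would be late does not hold: the saddle point is central. On the height of the climb: the blind forecast of 38.0 kcal/mol for the barrier in electronic energy above the minimum at the reactant end of the path at ωB97M-V/def2-TZVP//B3LYP-D3(BJ)/def2-SVP in the gas phase came out 4.3 kcal/mol too low.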